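How far does the barrier of this step depend on the kind of calculation, and what do I allow for on the next one?

Begin with the groups at the reacting atoms in the drawing: `C/[N+:3]([CH2-:6])=[CH:5]/C.C[C:2]#[C:1]Br>>C[N:3]1[CH2:6][C:2](C)=[C:1](Br)[C@H:5]1C`. As drawn, from left to right, this step is a 1,3-dipolar cycloaddition of an azomethine ylide to an alkyne. In the ylide `C/[N+:3]([CH2-:6])=[CH:5]/C`, N3 carries a methyl group and the formal positive charge. Its neighbour C6 is a methylene end with the formal negative charge, and its other neighbour C5 bears one hydrogen and a methyl group. The alkyne `C[C:2]#[C:1]Br` has a bromine on C1 and a methyl group on C2. Two bonds form, C5-C1 and C6-C2. C5-N3 drops to a single bond, and C1-C2, triple in the alkyne, becomes a double bond. The new ring of `C[N:3]1[CH2:6][C:2](C)=[C:1](Br)[C@H:5]1C` has five atoms and no formal charges, and C5 is now a stereocentre.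

Counted from the complex of the two partners: electronic energies, gas phase, geometries from B3LYP-D3(BJ)/def2-SVP throughout. 6.6 kcal/mol at M06-2X/def2-TZVP, 6.2 kcal/mol at ωB97M-V/def2-TZVP: this step's barrier moves by -0.4 kcal/mol between the two. In its class the 37 steps computed alike have a median move of -0.3 kcal/mol; eight of ten are found in the span from -0.8 kcal/mol to -0.1 kcal/mol: this step lies inside that span. Little comes from the class's median move, -0.3 kcal/mol, so look to the allowance; what carries over to a next step computed alike is the barrier at M06-2X/def2-TZVP plus the class's median, with an allowance of 0.5 kcal/mol, as an estimate of the barrier at ωB97M-V/def2-TZVP: in the class itself that held for eight of ten or more of the steps. Before anything is added, this step's two barriers stand 0.4 kcal/mol apart; the sum with the median is 6.3 kcal/mol, 0.1 kcal/mol the distance left: within the allowance. This step belongs to the 37 steps counted.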